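`C[C:3](C)=[CH:5][CH:9]=[C:1](N)N`

Let us start with the ring in which the bonds change: four atoms, C1, C9, C5 and C3, and at the saddle point these reacting atoms form a ring of four. We draw the open chain as `C[C:3](C)=[CH:5][CH:9]=[C:1](N)N`. C1 carries the two amino groups, C3 carries the two methyl groups, and the two carbons between them, C9 and C5, each carry one hydrogen.

Now we go round the chain. C1-C3 forms, joining the two ends. C1-C9 drops to a single bond. C9-C5 rises to a double bond. C3-C5 drops to a single bond. What we end up with is `C[C:3]1(C)[CH:5]=[CH:9][C:1]1(N)N`, where both the carbon with the amino groups and the carbon with the methyl groups have four single bonds each.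

So there is one new bond, and three bonds in the chain change their order. What does the climb to that saddle point cost? And how much does the number move when we keep the geometries and change the level? We leave both questions open until the numbers are on the board.

A word on conventions comes next: barriers are counted from the minimum at the reactant end of the path; unless something else is named they are given in electronic energy, in the gas phase, at B3LYP-D3(BJ)/def2-SVP.

For the barrier, the calculation tells us that on the geometries optimised at B3LYP-D3(BJ)/def2-SVP, the saddle point's and those of the minima on both sides, the barrier in electronic energy above the minimum at the reactant end of the path in the gas phase comes to 46.7 kcal/mol at B3LYP-D3(BJ)/def2-SVP, 48.4 kcal/mol at B3LYP/def2-SVP, 49.9 kcal/mol at M06-2X/def2-TZVP and 48.2 kcal/mol at ωB97M-V/def2-TZVP.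

Next, where does the product end of the path lie? At the geometry's own level the calculation gives a reaction energy of 26.6 kcal/mol in electronic energy between the minima at the two ends of the path at B3LYP-D3(BJ)/def2-SVP in the gas phase. The next level on our list gives a reaction energy of 28.0 kcal/mol in electronic energy between the minima at the two ends of the path at B3LYP/def2-SVP//B3LYP-D3(BJ)/def2-SVP in the gas phase. Then we have a reaction energy of 24.0 kcal/mol in electronic energy between the minima at the two ends of the path at M06-2X/def2-TZVP//B3LYP-D3(BJ)/def2-SVP in the gas phase. The fourth entry is a reaction energy of 21.1 kcal/mol in electronic energy between the minima at the two ends of the path at ωB97M-V/def2-TZVP//B3LYP-D3(BJ)/def2-SVP in the gas phase.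

Now we take the barriers once again, this time as shifts, in the same order of levels. According to the calculation, set against B3LYP-D3(BJ)/def2-SVP, B3LYP/def2-SVP//B3LYP-D3(BJ)/def2-SVP raises the barrier, counted from the minimum at the reactant end of the path, by 1.7 kcal/mol, both in electronic energy in the gas phase. Going on along the board, set against B3LYP-D3(BJ)/def2-SVP, M06-2X/def2-TZVP//B3LYP-D3(BJ)/def2-SVP raises the barrier, counted from the minimum at the reactant end of the path, by 3.2 kcal/mol, both in electronic energy in the gas phase. And for the remaining level, set against B3LYP-D3(BJ)/def2-SVP, ωB97M-V/def2-TZVP//B3LYP-D3(BJ)/def2-SVP raises the barrier, counted from the minimum at the reactant end of the path, by 1.5 kcal/mol, both in electronic energy in the gas phase.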